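`C[S:5][O:2][C@@H:6](c1ccc(F)cc1)[C:3]#[CH:7]`

The bonds to be made and broken, C7-S5 and C6-O2, carry their atom labels in `C[S:5][O:2][C@@H:6](c1ccc(F)cc1)[C:3]#[CH:7]>>C[S@:5]([CH:7]=[C:3]=[CH:6]c1ccc(F)cc1)=[O:2]`. As drawn, from left to right, this step is a [2,3]-sigmatropic rearrangement of a propargylic sulfenate to an allenyl sulfoxide. On the left, S5 bears a methyl group and a single bond to O2, and O2 is joined to C6. C6, a stereocentre as drawn, bears one hydrogen, a phenyl ring with fluorine in the para position, and C3. C3 is the inner carbon of a terminal alkyne, and its end, C7, bears one hydrogen. On the right, S5 is the stereocentre as drawn, with the methyl group, O2 and C7 as its three partners. C7-S5 forms as a single bond between the sulfur and the alkyne end, and C6-O2 breaks, which leaves O2 attached to sulfur alone. O2-S5 rises to a double bond, the sulfoxide group of the product. C3-C6 rises to a double bond, and C7-C3, drawn triple on the left, is drawn double on the right. C3 is then the central carbon of the allene, with the sulfoxide group on C7 and the fluorinated ring on C6. At the transition state, S5, O2, C6, C3 and C7 form a ring of five atoms. The geometries come from B3LYP-D3(BJ)/def2-SVP and stay the same at both levels; all energies are electronic energies in the gas phase; a reaction energy is the difference between the reactant and the product, each at its lowest located minimum. At B3LYP-D3(BJ)/def2-SVP this step's reaction energy is 1.6 kcal/mol; at ωB97M-V/def2-TZVP it is -5.1 kcal/mol: a shift of -6.7 kcal/mol; the reaction energy's sign turns between the two levels. Among the 89 steps counted for this class, the median shift is -7.8 kcal/mol, with eight of ten between -9.2 kcal/mol and -6.7 kcal/mol; this step is among those counted and lies at the upper end of that span. As to a further step of the class, its reaction energy at B3LYP-D3(BJ)/def2-SVP less 7.8 kcal/mol stands for the one at ωB97M-V/def2-TZVP, with a margin of 1.4 kcal/mol, that span's farthest reach from its median; what the margin covers is the shift's spread among the counted steps, not the error of either level. Worked on this step, 1.6 kcal/mol less 7.8 kcal/mol makes -6.2 kcal/mol; at ωB97M-V/def2-TZVP the calculation gives -5.1 kcal/mol, a gap of 1.1 kcal/mol, inside the margin.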